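`CC[C:6]#[N+:7][N-:9]c1ccccc1.C[C:5]#[CH:8]`

The question is what this step does to its atoms, and how its computed outcome stands in its class. An ethyl group sits on C6 and a phenyl group on N9, the two outer atoms of the chain of C6, N7 and N9, while a methyl group sits on C5 and a hydrogen on C8, the two atoms of the alkyne triple bond, in the reaction `CC[C:6]#[N+:7][N-:9]c1ccccc1.C[C:5]#[CH:8]>>CC[c:6]1[n:7][n:9](-c2ccccc2)[cH:8][c:5]1C`. The step drawn here, read from left to right, is a 1,3-dipolar cycloaddition of a nitrile imine to an alkyne. The left side holds two molecules. The nitrile imine carries a formal positive charge on N7 and a formal negative charge on N9, and C6-N7 is drawn as a triple bond. The other molecule is propyne, whose triple bond is C5-C8. The right side holds one molecule, a pyrazole, which is a neutral five-membered ring with two adjacent nitrogens. C6-C5 forms, joining the carbon that bears the ethyl group to the carbon that bears the methyl group. N9-C8 forms, joining the nitrogen that bears the phenyl group to the carbon that bears the hydrogen. The ring atoms run C6, N7, N9, C8, C5 and back to C6. With the ring written in alternating double bonds, C6-N7 and C5-C8 are double bonds where the left side has triple bonds. Only the level of the energy changes: the geometries are those of B3LYP-D3(BJ)/def2-SVP; electronic energies in the gas phase are used throughout; by reaction energy is meant the difference between the separate, relaxed molecules of the two sides. At B3LYP-D3(BJ)/def2-SVP this step's reaction energy is -104.6 kcal/mol; at B3LYP-D3(BJ)/def2-TZVP it is -96.4 kcal/mol: the reaction energy shifts by +8.2 kcal/mol. In this class, with 384 steps counted, shifts run from +7.9 kcal/mol to +10.2 kcal/mol in eight cases of ten, with a median of +8.7 kcal/mol; this step is among those counted and lies inside that span. On a further step of the class, the class's rule gives its reaction energy at B3LYP-D3(BJ)/def2-TZVP as the one at B3LYP-D3(BJ)/def2-SVP plus 8.7 kcal/mol, usually to within 1.5 kcal/mol, that span's farthest reach from its median; it is the shift's spread that the margin measures: how near either level comes to the true value is another matter. Worked on this step, -104.6 kcal/mol plus 8.7 kcal/mol makes -95.9 kcal/mol, against -96.4 kcal/mol at B3LYP-D3(BJ)/def2-TZVP, a gap of 0.5 kcal/mol, inside the margin.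

How often such an estimate holds was counted on some computed cases of the class; for further cases it may hold less often.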